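We begin at the reactant end of the path, where every bond in both molecules stands as drawn on the left of this reaction: `CC[C:7](C)=[N+:6]=[N-:4].C/[CH:3]=[CH:1]\OC(F)(F)F>>CC[C@:7]1(C)[N:6]=[N:4][C@H:3](C)[C@@H:1]1OC(F)(F)F`. As drawn, from left to right, this step is a 1,3-dipolar cycloaddition of a diazo compound to an alkene.

Take the left side one molecule at a time. In the diazo compound, C7 carries a methyl group and an ethyl group and is joined by a double bond to N6. N6 is joined by a double bond to the terminal nitrogen, N4. Note the formal charges: N6 bears the positive one and N4 the negative one. In the alkene, C1 and C3 share the double bond. C1 carries the trifluoromethoxy group through its oxygen, and C3 carries a methyl group.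

Now compare the right side. Two bonds form, C7-C1 and N4-C3, and no bond is drawn as breaking. C7-N6 drops to a single bond, and so does C1-C3. N6-N4 is drawn double on both sides. The atoms C7, N6, N4, C3 and C1 now make up a five-membered ring, with every group still on the atom that carried it.

Here are the terms for all that comes: the level is B3LYP-D3(BJ)/def2-SVP in the gas phase, the energies are given in electronic energy and a barrier is counted from the complex of the two partners, unless something else is named. Keep one more in mind: by bond order is meant the Wiberg bond order in the IAO basis.

Now put your eye on C7 and C1, and on N4 and C3, the two pairs that have to join. How far apart are they at our opening point? 2% of the way along the stretch of the path in which the bonds change, the electronic energy at B3LYP-D3(BJ)/def2-SVP in the gas phase lies 8.6 kcal/mol above the complex of the two partners; C7-C1 measures 2.66 Å (bond order 0.06), N4-C3 measures 2.65 Å (0.05).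

Where does the transition state lie? The transition state is reached at 41% of the stretch of the path in which the bonds change. How high is it? In the calculation you find a 16.9 kcal/mol barrier at B3LYP-D3(BJ)/def2-SVP in the gas phase, in electronic energy, above the complex of the two partners. Right beside it stands a 17.8 kcal/mol barrier at ωB97M-V/def2-TZVP//B3LYP-D3(BJ)/def2-SVP in the gas phase, in electronic energy, above the complex of the two partners. And how far have the forming bonds come there, taken as a pair? Early or late is judged here by the bond orders: on average the two forming bonds have come 33% of their way at the transition state (early under 40%, late over 60%), which makes it early; the place on the way, in per cent of the stretch, is a second measure. The path has a single stage.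

What has become of C7 and C1, and of N4 and C3, on the other side of the transition state? 96% of the way along the stretch of the path in which the bonds change, the electronic energy at B3LYP-D3(BJ)/def2-SVP in the gas phase lies 17.1 kcal/mol below the complex of the two partners; C7-C1 measures 1.68 Å (bond order 0.90), N4-C3 measures 1.65 Å (0.88). From the point at 96% of that stretch the energy has 11.9 kcal/mol yet to fall to the minimum at the product end of the path. The calculation gives a reaction energy of -29.0 kcal/mol at B3LYP-D3(BJ)/def2-SVP in the gas phase, in electronic energy, between the minima at the two ends of the path. With the geometries unchanged, a better level, ωB97M-V/def2-TZVP, gives this step a reaction energy of -38.4 kcal/mol.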